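What is the barrier of the step `FC(F)(F)[C@@H:6]([C@H:3](F)[CH:8]=[CH2:5])[CH:4]=[CH2:9]>>FC(F)(F)/[CH:6]=[CH:4]\[CH2:9][CH2:5]/[CH:8]=[CH:3]\F`, and from which kind of energy and starting point is it counted?

C3 carries a fluorine atom and C6 carries the trifluoromethyl group, and C3-C6 joins these two carbons. C3 is also bonded to C8, which is doubly bonded to the methylene end C5. C6 is also bonded to C4, which is doubly bonded to the methylene end C9. C5-C9 forms and C3-C6 breaks. C8-C3 and C6-C4 each rise to a double bond, while C5-C8 and C4-C9 each drop to a single bond. The step drawn here, read from left to right, is a Cope rearrangement. The six reacting atoms form a ring at the transition state, and its shape is a chair.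

The forecaster reasoned that the fluorine on C3 would weaken C3-C6 through electron withdrawal. It expected the same fluorine to stabilise partial radical or allylic character at C3 in the transition state. The forecaster judged that the trifluoromethyl group on C6 would take its place in the chair at small cost. The barrier should therefore lie somewhat below that of the unsubstituted parent hydrocarbon. For the reaction energy, the forecaster reasoned that internal alkenes should be favoured over terminal ones. It thought that a vinyl carbon would be a favourable place for fluorine. It expected the repulsion between the fluorine and the trifluoromethyl group on adjacent carbons to ease. The cis alkene geometries should cost a little. It concluded that the step should be clearly exothermic.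

What follows is electronic energy at ωB97M-V/def2-TZVP on geometries from B3LYP-D3(BJ)/def2-SVP in the gas phase, with each barrier counted from the reactant at its lowest located minimum, wherever nothing else is named. The calculation gives a 37.5 kcal/mol barrier at ωB97M-V/def2-TZVP//B3LYP-D3(BJ)/def2-SVP in the gas phase, in electronic energy, above the reactant at its lowest located minimum. The blind forecast of 31.0 kcal/mol for the barrier in electronic energy above the reactant at its lowest located minimum at ωB97M-V/def2-TZVP//B3LYP-D3(BJ)/def2-SVP in the gas phase proved 6.5 kcal/mol too low.

The next question is the kind of energy. Zero-point energy is the vibrational energy that a molecule keeps even in its lowest vibrational state. With that term included, the saddle point stands at a 37.0 kcal/mol barrier at ωB97M-V/def2-TZVP//B3LYP-D3(BJ)/def2-SVP in the gas phase, in electronic energy with zero-point energy, above the reactant at its lowest located minimum. At B3LYP-D3(BJ)/def2-SVP in the gas phase, electronic energy with zero-point energy in place of electronic energy moves the barrier, counted from the reactant at its lowest located minimum, by 0.5 kcal/mol: the two values count as about the same. Enthalpy comes next, with a 36.2 kcal/mol barrier at ωB97M-V/def2-TZVP//B3LYP-D3(BJ)/def2-SVP in the gas phase, in enthalpy, above the reactant at its lowest located minimum. At B3LYP-D3(BJ)/def2-SVP in the gas phase, enthalpy in place of electronic energy lowers the barrier, counted from the reactant at its lowest located minimum, by 1.3 kcal/mol. The harmonic treatment brings a 38.7 kcal/mol barrier at ωB97M-V/def2-TZVP//B3LYP-D3(BJ)/def2-SVP in the gas phase, in free energy (harmonic, 1 atm), above the reactant at its lowest located minimum. At B3LYP-D3(BJ)/def2-SVP in the gas phase, free energy (harmonic, 1 atm) in place of electronic energy raises the barrier, counted from the reactant at its lowest located minimum, by 1.2 kcal/mol. The low-mode treatment brings a 38.0 kcal/mol barrier at ωB97M-V/def2-TZVP//B3LYP-D3(BJ)/def2-SVP in the gas phase, in free energy (low modes after Grimme, 1 atm), above the reactant at its lowest located minimum. A change of standard state gives a 38.7 kcal/mol barrier at ωB97M-V/def2-TZVP//B3LYP-D3(BJ)/def2-SVP in the gas phase, in free energy (harmonic, 1 M), above the reactant at its lowest located minimum. The low-mode treatment then gives a 38.0 kcal/mol barrier at ωB97M-V/def2-TZVP//B3LYP-D3(BJ)/def2-SVP in the gas phase, in free energy (low modes after Grimme, 1 M), above the reactant at its lowest located minimum.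

The starting point is a choice as well, for the path begins at a minimum of its own. Counted from there, the saddle point stands at a 36.3 kcal/mol barrier at ωB97M-V/def2-TZVP//B3LYP-D3(BJ)/def2-SVP in the gas phase, in electronic energy, above the minimum at the reactant end of the path.

Where does the step lead? The path has a reaction energy of -0.5 kcal/mol at ωB97M-V/def2-TZVP//B3LYP-D3(BJ)/def2-SVP in the gas phase, in electronic energy, between the minima at the two ends of the path. The path also has a reaction energy of -1.6 kcal/mol at B3LYP-D3(BJ)/def2-SVP in the gas phase, in electronic energy, between the minima at the two ends of the path. The step shows a reaction energy of 0.7 kcal/mol at ωB97M-V/def2-TZVP//B3LYP-D3(BJ)/def2-SVP in the gas phase, in electronic energy, between the reactant and the product, each at its lowest located minimum. The blind forecast of -10.0 kcal/mol for the reaction energy in electronic energy between the reactant and the product, each at its lowest located minimum at ωB97M-V/def2-TZVP//B3LYP-D3(BJ)/def2-SVP in the gas phase proved 10.7 kcal/mol too low.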